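I start with what is drawn. One partner is `C/[N+:5]([CH2-:7])=[CH:1]\C`. Its reacting stretch runs C1, N5, C7. N5 holds the positive formal charge and a methyl group. C7 is a methylene end with the negative formal charge. C1 carries a methyl group and one hydrogen. The other partner is `C[C:3](CC#N)=[CH2:9]`. Its double bond joins C3 to C9. C3 carries a methyl group and a methylene arm ending in the cyano group. C9 is a bare methylene end. So each partner has one substituted carbon at a reacting end: C1 on one side, C3 on the other.

Two new carbon-carbon bonds close a ring of five atoms. I see two ways to pair the ends. In one, C1 meets C9 and C7 meets C3: `C/[N+:5]([CH2-:7])=[CH:1]\C.C[C:3](CC#N)=[CH2:9]>>C[N:5]1[CH2:7][C@@:3](C)(CC#N)[CH2:9][C@H:1]1C`. That ring reads N5, C7, C3, C9, C1, with the substituted carbons apart. In the other, C1 meets C3 and C7 meets C9: `C/[N+:5]([CH2-:7])=[CH:1]\C.C[C:3](CC#N)=[CH2:9]>>C[N:5]1[CH2:7][CH2:9][C@:3](C)(CC#N)[C@@H:1]1C`. That ring reads N5, C7, C9, C3, C1, with the substituted carbons bonded.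

In either pairing, C1-N5 drops to a single bond, and the double bond between C3 and C9 drops to a single bond. Each pairing also comes in two shapes, exo and endo, named by the methyl group on C3. That makes four paths and four products. The exo substituted carbons apart path gives `C[C@@H]1C[C@](C)(CC#N)CN1C`, and the endo substituted carbons apart path gives `C[C@@H]1C[C@@](C)(CC#N)CN1C`. The exo substituted carbons bonded path gives `C[C@@H]1N(C)CC[C@]1(C)CC#N`, and the endo substituted carbons bonded path gives `C[C@H]1N(C)CC[C@]1(C)CC#N`.

What is open? How long are the new bonds at each transition state? Has one of the two come further than the other? How high is each barrier, and does the pairing or the shape make a difference?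

A word on terms: bond orders are Wiberg bond orders in the IAO basis and charges are IAO charges, at B3LYP-D3(BJ)/def2-SVP.

I follow the paths one at a time. I take the exo shape of the apart pairing. The calculation has 2.48 Å for C1-C9 and 2.56 Å for C7-C3 at the transition state of the exo substituted carbons apart path. Now the endo shape of the bonded pairing. Its new bonds stand at 2.67 Å for C1-C3 and 2.45 Å for C7-C9 at the transition state of the endo substituted carbons bonded path. Next, the exo shape of the bonded pairing. The optimised structure has 2.61 Å for C1-C3 and 2.45 Å for C7-C9 at the transition state of the exo substituted carbons bonded path. Then the endo shape of the apart pairing. Here the distances are 2.52 Å for C1-C9 and 2.59 Å for C7-C3 at the transition state of the endo substituted carbons apart path.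

Now the barriers. What follows is electronic energy at ωB97M-V/def2-TZVP on geometries from B3LYP-D3(BJ)/def2-SVP in the gas phase, with each barrier counted from the separated molecules, wherever nothing else is named. The calculation sets the four out, in rising order of the barrier in electronic energy above the separated molecules at ωB97M-V/def2-TZVP//B3LYP-D3(BJ)/def2-SVP in the gas phase: the exo substituted carbons apart path, -4.5 kcal/mol, and the exo substituted carbons bonded path, -4.4 kcal/mol, and the endo substituted carbons apart path, -3.8 kcal/mol, and the endo substituted carbons bonded path, -3.5 kcal/mol, about the same. Across the series I read a range of 1.0 kcal/mol between the lowest and the highest value of the barrier in electronic energy above the separated molecules at ωB97M-V/def2-TZVP//B3LYP-D3(BJ)/def2-SVP in the gas phase in the series. I put the two exo paths side by side: the barrier in electronic energy above the separated molecules at ωB97M-V/def2-TZVP//B3LYP-D3(BJ)/def2-SVP in the gas phase of the exo substituted carbons bonded path and that of the exo substituted carbons apart path lie 0.1 kcal/mol apart, which counts as about the same. On that pair, the exo substituted carbons apart path and the exo substituted carbons bonded path lie too close to name a winner. I pair the two apart paths as well: the barrier in electronic energy above the separated molecules at ωB97M-V/def2-TZVP//B3LYP-D3(BJ)/def2-SVP in the gas phase of the exo substituted carbons apart path and that of the endo substituted carbons apart path lie 0.7 kcal/mol apart, which counts as about the same.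

Now I look inside the transition states. Where do they stand on the path? The transition state is early in all four paths. Which new bond has come further in each? At the transition state of the exo substituted carbons apart path, C1-C9 and C7-C3 are about equally far along, and C1-C9 and C7-C3 are about equally far along at the transition state of the endo substituted carbons apart path. For the other pairing, at the transition state of the exo substituted carbons bonded path, C7-C9 and C1-C3 are about equally far along, and C7-C9 and C1-C3 are about equally far along at the transition state of the endo substituted carbons bonded path. What about the charge on C7, the methylene end? In rising order of the charge on C7 at the transition state: the endo substituted carbons apart path, -0.34 e, and the exo substituted carbons apart path, -0.34 e, about the same; the endo substituted carbons bonded path, -0.31 e, and the exo substituted carbons bonded path, -0.30 e, about the same.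

Where do the products lie? I start from a reaction energy of -79.3 kcal/mol in electronic energy between the separate, relaxed molecules of the two sides at ωB97M-V/def2-TZVP//B3LYP-D3(BJ)/def2-SVP in the gas phase on the exo substituted carbons apart path. Beside it stands a reaction energy of -78.8 kcal/mol in electronic energy between the separate, relaxed molecules of the two sides at ωB97M-V/def2-TZVP//B3LYP-D3(BJ)/def2-SVP in the gas phase on the endo substituted carbons apart path. Next comes a reaction energy of -78.4 kcal/mol in electronic energy between the separate, relaxed molecules of the two sides at ωB97M-V/def2-TZVP//B3LYP-D3(BJ)/def2-SVP in the gas phase on the exo substituted carbons bonded path. Then comes a reaction energy of -77.9 kcal/mol in electronic energy between the separate, relaxed molecules of the two sides at ωB97M-V/def2-TZVP//B3LYP-D3(BJ)/def2-SVP in the gas phase on the endo substituted carbons bonded path.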